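In the hydrazone `C[CH2:5]/[C:1](C)=[N:9]\[NH:3]O`, the reacting carbon C1 bears a methyl group and an ethyl group, whose methylene carbon is C5, and is doubly bonded to N9. N9 is singly bonded to N3, which carries a hydroxyl group and the hydrogen H3. The step as drawn is `C/[C:1](=[N:9]/[NH:3]O)[CH2:5]C>>C[CH3:5].C[C-:1]=[N+:9]=[N:3]O`. Sorted by what happens to the bonds, this step stands with steps that start from one molecule, from a public data set, recomputed alike, in which likewise a carbon-hydrogen bond forms, a carbon-carbon bond breaks, a hydrogen-nitrogen bond breaks and a nitrogen-nitrogen single bond becomes a double bond. For the class it counts which bonds change and which of them share an atom, nothing else in the molecule; no member has more than 10 non-hydrogen atoms. Four bonds change along one unbroken run of atoms: C1, C5, H3, N3, N9. One molecule gives two products. C5-C1 breaks, which detaches the ethyl group from C1. N3-H3 breaks and C5-H3 forms in the same step, with H3 passing from N3 to C5. The new bond to H3 turns the ethyl group into ethane, `CC`. In the second product, `C[C-:1]=[N+:9]=[N:3]O`, N3-N9 rises to a double bond. N3 now bears the hydroxyl group and no hydrogen, N9 carries a formal positive charge between two double bonds, and C1, left with its methyl group, carries a formal negative charge. The geometries come from B3LYP-D3(BJ)/def2-SVP; the barriers, electronic energies in the gas phase, count from the minimum at the reactant end of the path. This step's barrier reads 86.4 kcal/mol at M06-2X/def2-TZVP and 85.7 kcal/mol at ωB97M-V/def2-TZVP, a move by -0.7 kcal/mol. The 57 steps of its class computed alike show 0.0 kcal/mol in the median for that change, eight of ten between -0.5 kcal/mol and +0.4 kcal/mol: this step lies under the lower end of that span. The class's median move is small, 0.0 kcal/mol, so it is the allowance that counts; the barrier at ωB97M-V/def2-TZVP of a next step computed alike is estimated by its barrier at M06-2X/def2-TZVP with the class's median added, give or take 0.5 kcal/mol: eight of ten or more of the counted steps lay inside. With nothing added this step's barriers at M06-2X/def2-TZVP and at ωB97M-V/def2-TZVP lie 0.7 kcal/mol apart; adding the median gives 86.4 kcal/mol and leaves 0.7 kcal/mol: outside the allowance. This step is one of the 57 steps counted.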